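The first molecule, `[CH2:6]=[CH:3]/[CH:4]=[CH:8]/SCC`, is a chain of four carbon atoms with two double bonds, C8-C4 and C3-C6, joined by the single bond C4-C3. One end, C8, bears an ethylthio group through its sulfur atom; the other end, C6, is a plain methylene. The second molecule, `C[N:5]=[O:7]`, holds a nitrogen-oxygen double bond, N5-O7, and N5 carries a methyl group, while O7 has nothing else on it.

Which bonds must change to reach `CCS[C@@H]1C=CCON1C`? With labels the step is `CCS/[CH:8]=[CH:4]/[CH:3]=[CH2:6].C[N:5]=[O:7]>>CCS[C@@H:8]1[CH:4]=[CH:3][CH2:6][O:7][N:5]1C`. The sulfur-bearing carbon meets the nitrogen, and C8-N5 forms. The methylene end meets the oxygen, and C6-O7 forms. Within the chain, C8-C4 drops to a single bond, C3-C6 drops to a single bond, and C4-C3 rises to a double bond. N5-O7 drops to a single bond. The product is a ring holding nitrogen and oxygen side by side, and C8 in it is a stereocentre bearing both sulfur and nitrogen.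

What shape does the crossing take? In the optimised saddle point the reacting atoms form a ring of six atoms, and the approach is endo. This structure and the minima on both sides were optimised at B3LYP-D3(BJ)/def2-SVP in the gas phase; the remaining levels are single points on those structures.

How high is the crossing, and where does the product lie? A convention comes before any value: energies are given in electronic energy at B3LYP-D3(BJ)/def2-SVP in the gas phase, unless something else is named, and a barrier is counted from the separated molecules. For the climb the calculation finds a barrier of 3.1 kcal/mol in electronic energy above the separated molecules at B3LYP-D3(BJ)/def2-SVP in the gas phase. The product side comes out with a reaction energy of -37.1 kcal/mol in electronic energy between the separate, relaxed molecules of the two sides at B3LYP-D3(BJ)/def2-SVP in the gas phase.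

What does the second basis set give with the method otherwise kept? The single points yield a barrier of 3.6 kcal/mol in electronic energy above the separated molecules at B3LYP-D3(BJ)/6-31G(d)//B3LYP-D3(BJ)/def2-SVP in the gas phase, beside a reaction energy of -35.9 kcal/mol in electronic energy between the separate, relaxed molecules of the two sides at B3LYP-D3(BJ)/6-31G(d)//B3LYP-D3(BJ)/def2-SVP in the gas phase. As for the difference, set against B3LYP-D3(BJ)/def2-SVP, B3LYP-D3(BJ)/6-31G(d)//B3LYP-D3(BJ)/def2-SVP moves the barrier, counted from the separated molecules, by 0.5 kcal/mol, which counts as about the same, both in electronic energy in the gas phase.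

And the level of that family whose name lacks the dispersion term? Here the climb is a barrier of 11.7 kcal/mol in electronic energy above the separated molecules at B3LYP/6-31G(d)//B3LYP-D3(BJ)/def2-SVP in the gas phase, and the product side has a reaction energy of -27.5 kcal/mol in electronic energy between the separate, relaxed molecules of the two sides at B3LYP/6-31G(d)//B3LYP-D3(BJ)/def2-SVP in the gas phase. Set against B3LYP-D3(BJ)/def2-SVP, B3LYP/6-31G(d)//B3LYP-D3(BJ)/def2-SVP raises the barrier, counted from the separated molecules, by 8.5 kcal/mol, both in electronic energy in the gas phase.

What remains is the level with another method and another basis set. It returns a barrier of 12.8 kcal/mol in electronic energy above the separated molecules at ωB97M-V/def2-TZVP//B3LYP-D3(BJ)/def2-SVP in the gas phase, along with a reaction energy of -34.4 kcal/mol in electronic energy between the separate, relaxed molecules of the two sides at ωB97M-V/def2-TZVP//B3LYP-D3(BJ)/def2-SVP in the gas phase. Set against B3LYP-D3(BJ)/def2-SVP, ωB97M-V/def2-TZVP//B3LYP-D3(BJ)/def2-SVP raises the barrier, counted from the separated molecules, by 9.7 kcal/mol, both in electronic energy in the gas phase.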